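Student: What happens to the atoms in `O=C1CC[N+:3](=[CH2:1])[N-:7]1.C[Si](C)(C)[C:2]#[CH:4]>>C[Si](C)(C)[C:2]1=[CH:4][N:7]2C(=O)CC[N:3]2[CH2:1]1`, and how high is the barrier of this step?

Tutor: C1-C2 has to form and N7-C4 has to form; C1-N3 drops to a single bond and C2-C4 drops to a double bond. As drawn, from left to right, this step is a 1,3-dipolar cycloaddition of an azomethine imine to an alkyne. The azomethine imine is built on a five-membered ring of N3, N7, a carbonyl carbon and two methylene carbons. N3 carries the formal positive charge and is double-bonded to C1, a methylene carbon outside the ring. N7 carries the formal negative charge and is bonded to N3 and to the carbonyl carbon. The alkyne is terminal: C2 bears the trimethylsilyl group, and C4 bears a hydrogen atom. C1 joins C2 at one end of the dipole, and N7 joins C4 at the other. New in the product is a second five-membered ring of C1, C2, C4, N7 and N3, fused to the original ring along the bond between the two nitrogens. C1 is now a ring methylene carbon, C4 is a ring alkene carbon bonded to N7, and both nitrogens are neutral. In the steps of this class two molecules meet at the saddle point; either barrier is a height above the separated molecules; energies, harmonic frequencies and geometries are from B3LYP-D3(BJ)/def2-SVP, gas phase. To the electronic barrier is added the change in zero-point energy, the energy that a molecule's vibrations keep even at absolute zero. This step's barrier goes from 3.6 kcal/mol in electronic energy to 5.0 kcal/mol with zero-point energy: by +1.4 kcal/mol. With 392 of the class's steps counted the median correction is +1.0 kcal/mol; four in five range from +0.7 kcal/mol to +1.4 kcal/mol; the step told here lies at the upper end of that range. For a further step of the class: its electronic barrier plus 1.0 kcal/mol, margin 0.4 kcal/mol: enough in at least four of five counted steps. Here: 4.6 kcal/mol by the sum, 5.0 kcal/mol by the calculation: 0.4 kcal/mol apart, inside the margin.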